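What has to be known before anything else? The structures as drawn: `CC(C)(C)/[C:5](=[CH:3]/[C:8](C)=[N:6]/C)[CH3:7]>>CC(C)(C)[C:5](/[CH:3]=[C:8](/C)[NH:6]C)=[CH2:7]`. C5 carries a tert-butyl group and the methyl carbon C7, which holds H7. C3 bears one hydrogen and joins C5 to C8. C8 carries a methyl group and is double-bonded to N6, and N6 carries a methyl group of its own.

What must change for the right side of the arrow to arise? H7-C7 breaks and H7-N6 forms. C7-C5 rises to a double bond and C3-C8 rises to a double bond, while C5-C3 drops to a single bond and C8-N6 drops to a single bond. As drawn, from left to right, this step is a [1,5] sigmatropic shift of hydrogen from a methyl group, cis to the imine carbon and facing the lone pair of nitrogen, to the nitrogen of a 1-azadiene, giving a dienamine.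

A barrier for this change is a barrier at some level, and a sceptic wants that level named. The saddle point and the minima on both sides were optimised at B3LYP-D3(BJ)/def2-SVP in the gas phase. The two other levels, B3LYP/def2-SVP and M06-2X/6-31G(d), are single points on those geometries. Two things are then open. What does each of the other levels do to the barrier? And how high is the barrier at each level?

What follows is electronic energy at B3LYP-D3(BJ)/def2-SVP in the gas phase, with each barrier counted from the reactant at its lowest located minimum, wherever nothing else is named. The shifts come ahead of the barriers, one level at a time. Start with the level that keeps the basis set: going from B3LYP-D3(BJ)/def2-SVP to B3LYP/def2-SVP//B3LYP-D3(BJ)/def2-SVP, in electronic energy in the gas phase, moves the barrier, counted from the reactant at its lowest located minimum, by 0.3 kcal/mol: the two values count as about the same. What of the remaining level? In the calculation, going from B3LYP-D3(BJ)/def2-SVP to M06-2X/6-31G(d)//B3LYP-D3(BJ)/def2-SVP, in electronic energy in the gas phase, raises the barrier, counted from the reactant at its lowest located minimum, by 5.4 kcal/mol.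

Those are differences; what are the values they connect? The list begins with a 22.6 kcal/mol barrier above the reactant at its lowest located minimum, in electronic energy at B3LYP-D3(BJ)/def2-SVP in the gas phase. Next stands a 22.9 kcal/mol barrier above the reactant at its lowest located minimum, in electronic energy at B3LYP/def2-SVP//B3LYP-D3(BJ)/def2-SVP in the gas phase. Then comes a 28.0 kcal/mol barrier above the reactant at its lowest located minimum, in electronic energy at M06-2X/6-31G(d)//B3LYP-D3(BJ)/def2-SVP in the gas phase.

A last question concerns the two ends of the path: what separates the product from the reactant? The calculation arrives at a reaction energy that comes to 0.9 kcal/mol between the reactant and the product, each at its lowest located minimum, in electronic energy at B3LYP-D3(BJ)/def2-SVP in the gas phase. Beside it stands a reaction energy that comes to 1.3 kcal/mol between the reactant and the product, each at its lowest located minimum, in electronic energy at B3LYP/def2-SVP//B3LYP-D3(BJ)/def2-SVP in the gas phase. Then there is a reaction energy that comes to 4.2 kcal/mol between the reactant and the product, each at its lowest located minimum, in electronic energy at M06-2X/6-31G(d)//B3LYP-D3(BJ)/def2-SVP in the gas phase.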